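A first glance takes in two molecules and the ring they make: `COC(=O)C[N+:4](=[CH2:8])[O-:6].FC(F)(F)[CH:2]=[CH2:3]>>COC(=O)C[N:4]1[CH2:8][CH2:3][C@H:2](C(F)(F)F)[O:6]1`. The forecaster thought at once of a single transition state that would form C8-C3 and O6-C2 and close the five-membered ring with no intermediate. The step drawn here, read from left to right, is a 1,3-dipolar cycloaddition of a nitrone to an alkene. Partner A is `[CH2:8]=[N+:4]([O-:6])CC(=O)OC`, which bears N4, O6 and C8, and partner B is `[CH2:3]=[CH:2]C(F)(F)F`, which bears C2 and C3.

Which atoms meet which? On partner B, C2 bears the trifluoromethyl group and C3 is the terminal carbon. On partner A, C8 is the methylene end of the dipole and O6 is its other end, with N4 between them and the ester-bearing chain on N4.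

What shape should the saddle point have? The forecaster reasoned that the trifluoromethyl group would polarize the alkene and make C3 its more electrophilic and more accessible site. It mistook the unsubstituted C8 for the nucleophilic end, which in a nitrone is the oxygen. The forecaster concluded that C8-C3 should be clearly shorter at the transition state than O6-C2. That second bond was expected to trail, since C2 should be less electrophilic and harder to reach.

What of the climb and the position of the saddle point? The forecaster reasoned that counting from the complex would add the cost of organizing two partners into a tight ring-like geometry. The forecaster pictured both new bonds as partly formed at the saddle point, and it judged that the structure would be neither especially early nor especially late. It concluded that the transition state would be central.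

How long are the new bonds in the calculation? The optimised saddle point has a C8-C3 distance of 2.13 Å at the transition state. The forecast of 2.15 Å for C8-C3 is 0.02 Å longer than the calculated value and counts as a hit. The other new bond comes out with an O6-C2 distance of 2.16 Å. The forecast of 2.32 Å for O6-C2 is 0.16 Å longer than the calculated value. In the finished ring the calculation has a C8-C3 distance of 1.53 Å at the product end of the path and an O6-C2 distance of 1.42 Å.

How high is the climb to this structure? Unless something else is named, an energy here is a free energy (low modes after Grimme, 1 M) at ωB97M-V/def2-TZVP on geometries from B3LYP-D3(BJ)/def2-SVP in the gas phase and a barrier is counted from the complex of the two partners. For this step the calculation gives a barrier of 16.1 kcal/mol at ωB97M-V/def2-TZVP//B3LYP-D3(BJ)/def2-SVP in the gas phase, in free energy (low modes after Grimme, 1 M), above the complex of the two partners. The blind forecast of 22.5 kcal/mol for the barrier in free energy (low modes after Grimme, 1 M) above the complex of the two partners at ωB97M-V/def2-TZVP//B3LYP-D3(BJ)/def2-SVP in the gas phase lies 6.4 kcal/mol over the calculated value. Past the saddle point the path runs on to the product, with a -27.4 kcal/mol reaction energy at ωB97M-V/def2-TZVP//B3LYP-D3(BJ)/def2-SVP in the gas phase, in free energy (low modes after Grimme, 1 M), between the minima at the two ends of the path.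

What does the saddle point ask of each partner? Both molecules have to change shape to reach it. The electronic distortion energy of partner B at B3LYP-D3(BJ)/def2-SVP in the gas phase, 9.2 kcal/mol, is smaller than that of partner A, 14.1 kcal/mol. Against these costs stands an electronic interaction energy of -21.8 kcal/mol between the two distorted partners at the transition state at B3LYP-D3(BJ)/def2-SVP in the gas phase.

How far have the bonds changed by then? By bond order is meant the Wiberg bond order in the IAO basis, by charge the IAO charge, at B3LYP-D3(BJ)/def2-SVP. The saddle point carries C8-C3 with a bond order of 0.42 at the transition state and O6-C2 with a bond order of 0.31. Among the bonds already present, the calculation has C8-N4 with a bond order of 1.36, C3-C2 with a bond order of 1.52 and N4-O6 with a bond order of 1.24. C8-C3 has covered 41% of the way to its product bond order, and O6-C2 has covered 31% of the way to its product bond order. On average the two forming bonds stand at 36% of their change in bond order. Along the path the bonds change in one stage. The blind forecast that the transition state would be central does not hold: the saddle point is early.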